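`CC(=O)/[CH:2]=[N+:1](/C)[O-:6].N#C[C:7]#[C:3]C#N`

Five atoms carry the change, and at the saddle point they form a ring: C2, N1 and O6 of `CC(=O)/[CH:2]=[N+:1](/C)[O-:6]`, then C3 and C7 of `N#C[C:7]#[C:3]C#N`. In the first molecule C2 bears an acetyl group and a hydrogen, N1 bears a methyl group and a formal positive charge, and O6 bears the formal negative charge. In the second molecule C7 and C3 are joined by a triple bond, and each of them holds a cyano group.

What has to happen for the product `CC(=O)[C@@H:2]1[N:1](C)[O:6][C:3](C#N)=[C:7]1C#N` to appear? C2-C7 forms and O6-C3 forms. C2-N1 drops to a single bond. The bond between the two alkyne carbons remains as the double bond of the product, with both cyano groups still attached, and the formal charges on N1 and O6 are gone. The whole step reads `CC(=O)/[CH:2]=[N+:1](/C)[O-:6].N#C[C:7]#[C:3]C#N>>CC(=O)[C@@H:2]1[N:1](C)[O:6][C:3](C#N)=[C:7]1C#N`.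

Where were the structures found? The saddle point, with the acetyl carbonyl group s-trans to the reacting C2-N1 double bond, and the minima on both sides of it were optimised at B3LYP-D3(BJ)/def2-SVP; the other levels are single points on those geometries. Before any energy, the convention: the level is B3LYP-D3(BJ)/def2-SVP in the gas phase and the energies are given in electronic energy, unless something else is named; a barrier is counted from the separated molecules.

How high is the barrier at the level of the geometries, and what do the two other levels give for the same structures? In the calculation, on the geometries optimised at B3LYP-D3(BJ)/def2-SVP, the saddle point's and those of the minima on both sides, the barrier in electronic energy above the separated molecules in the gas phase comes to 5.7 kcal/mol at B3LYP-D3(BJ)/def2-SVP, 7.4 kcal/mol at M06-2X/6-311+G(d,p) and 9.2 kcal/mol at M06-2X/def2-TZVP.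

What is the energy of the product side against the reactant side? For the level of the optimisation the calculation finds a reaction energy in electronic energy between the separate, relaxed molecules of the two sides at B3LYP-D3(BJ)/def2-SVP in the gas phase that comes to -42.5 kcal/mol. The first set of single points yields a reaction energy in electronic energy between the separate, relaxed molecules of the two sides at M06-2X/6-311+G(d,p)//B3LYP-D3(BJ)/def2-SVP in the gas phase that comes to -47.2 kcal/mol. The second set yields a reaction energy in electronic energy between the separate, relaxed molecules of the two sides at M06-2X/def2-TZVP//B3LYP-D3(BJ)/def2-SVP in the gas phase that comes to -45.7 kcal/mol.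

How far does each single-point barrier stand from the one at the geometries' own level? For the first of the two levels, in electronic energy in the gas phase, the change from B3LYP-D3(BJ)/def2-SVP to M06-2X/6-311+G(d,p)//B3LYP-D3(BJ)/def2-SVP raises the barrier, counted from the separated molecules, by 1.7 kcal/mol. For the second, in electronic energy in the gas phase, the change from B3LYP-D3(BJ)/def2-SVP to M06-2X/def2-TZVP//B3LYP-D3(BJ)/def2-SVP raises the barrier, counted from the separated molecules, by 3.5 kcal/mol.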